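How do I read this step from its structures, and how much does its barrier depend on the calculation behind it?

Start with the groups at the reacting atoms in `[CH2:7]=[CH:4][CH:3]=[CH2:1].O=C/[CH:2]=[CH:9]/Cl>>O=C[C@H:2]1[CH2:7][CH:4]=[CH:3][CH2:1][C@@H:9]1Cl`: a formyl group sits on C2, a chlorine sits on C9, and the four labelled carbons of the other molecule carry hydrogens alone. As drawn, from left to right, this step is a Diels-Alder reaction.

The diene, `[CH2:7]=[CH:4][CH:3]=[CH2:1]`, is butadiene: an open chain of four carbons, C7, C4, C3 and C1, with a double bond between C7 and C4, a double bond between C3 and C1, and a single bond between C4 and C3. Its ends, C7 and C1, are methylene groups, and C4 and C3 each bear one hydrogen. The other molecule, `O=C/[CH:2]=[CH:9]/Cl`, is an aldehyde with a chain of three carbons: the carbonyl carbon of the formyl group is bonded to C2, C2 is double-bonded to C9, and C9 bears the chlorine. C2 and C9 each bear one hydrogen as well, and the formyl group and the chlorine stand trans across that double bond.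

Now the bonds. Two bonds form, C7-C2 and C1-C9, each joining an end of the diene to a carbon of the other molecule. C7-C4 drops to a single bond, C3-C1 drops to a single bond, C2-C9 drops to a single bond, and C4-C3 rises to a double bond. At the saddle point the reacting atoms form a ring of six atoms, and the transition state is endo, with the formyl group s-cis to the C2-C9 double bond.

The product has a new six-membered carbon ring, with its one double bond at C4-C3. C2 now bears the formyl group and C9 the chlorine, each beside a hydrogen, and both are stereocentres as drawn.

On geometries from B3LYP-D3(BJ)/def2-SVP throughout: electronic energies in the gas phase, with barriers from the separated molecules. The barrier of this step: 16.5 kcal/mol at M06-2X/def2-TZVP; 17.5 kcal/mol at ωB97M-V/def2-TZVP; the move, +1.0 kcal/mol. For that change the class's median is +0.7 kcal/mol over 3,831 steps computed alike; eight of ten lie between -0.2 kcal/mol and +1.2 kcal/mol; this step lies inside that span. In eight of ten or more of these steps the class's median, added to the barrier at M06-2X/def2-TZVP, gave the barrier at ωB97M-V/def2-TZVP to within 0.9 kcal/mol: on a next step of the class computed alike allow for that much. Held against this step: the sum, 17.2 kcal/mol, lies 0.3 kcal/mol from the barrier at ωB97M-V/def2-TZVP, 17.5 kcal/mol: inside the allowance.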